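The forecaster thought at once of a ring closure on seeing `C/[C:1](O)=[N:3]\[C:8](O)=[CH:2]/C` beside `C[C:1]1(O)[N:3]=[C:8](O)[CH:2]1C`. What can be read off the drawings alone? The chain runs C1, N3, C8, C2. Its two ends are not bonded in the reactant. In the product C1-C2 forms, and the four atoms make a ring. C1-N3 drops to a single bond, C8-N3 rises to a double bond, and C8-C2 drops to a single bond. C1 bears a methyl group and a hydroxyl group, C8 a hydroxyl group, C2 a methyl group. No bond is broken outright.

What would such a closure cost? The forecaster reasoned that the whole price would lie in bending the chain, turning the two ends toward each other and building a small ring that holds a double bond. It thought that the hydroxyl groups let the open chain share its electrons along its length, and that folding would give part of this up. The methyl groups were expected to add a small penalty as the ends approach. The forecaster assumed that no lone pair would help the new bond along in a polar way. The barrier should therefore come out on the costly side for a closure of this kind.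

Where on the path would the saddle point stand? The forecaster judged that the closed ring would lie above the open chain in energy, and it concluded that the transition state would be late. The ends were expected to be within contact distance, and the forecaster pictured the gap as still clearly beyond a full single bond.

Now to what has to be known. How many events does the path contain? In the calculation the path runs in one stage, and the saddle point carries a single imaginary frequency of 445i cm-1. How close are the two ends there? The geometry shows C1-C2 at 2.20 Å at the transition state, to be set against C1-C2 at 1.59 Å at the product end of the path.

A distance says nothing by itself about how much bond there is, and a convention is needed: bond orders are Wiberg bond orders in the IAO basis and charges are IAO charges, at B3LYP-D3(BJ)/def2-SVP. The calculation gives a bond order of 0.42 for C1-C2 at the transition state, and C1-C2 stands at 43% of its change in bond order. What of the three bonds inside the chain? They show a bond order of 1.27 for C8-C2, a bond order of 1.43 for C8-N3 and a bond order of 1.23 for C1-N3.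

Does charge move between the ends as they meet? For C2 the calculation gives a charge of -0.26 e on C2 at the reactant end of the path and a charge of -0.28 e on C2 at the transition state. For C1 it gives a charge of 0.38 e on C1 at the reactant end of the path and a charge of 0.39 e on C1 at the transition state.

Only now does the question of height arise, and it needs its own convention: barriers are counted from the minimum at the reactant end of the path; unless something else is named they are given in electronic energy, in the gas phase, at ωB97M-V/def2-TZVP//B3LYP-D3(BJ)/def2-SVP. How high is the saddle point, and how does the answer depend on the method? On this one geometry the barrier in electronic energy above the minimum at the reactant end of the path in the gas phase comes to 37.3 kcal/mol at B3LYP-D3(BJ)/def2-SVP, 39.1 kcal/mol at M06-2X/def2-TZVP and 37.0 kcal/mol at ωB97M-V/def2-TZVP. And where does the ring end up against the open chain? The calculation gives a reaction energy of 5.0 kcal/mol in electronic energy between the minima at the two ends of the path at ωB97M-V/def2-TZVP//B3LYP-D3(BJ)/def2-SVP in the gas phase.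

That leaves the three items to settle one by one. On the height: the blind forecast of 41.0 kcal/mol for the barrier in electronic energy above the minimum at the reactant end of the path at ωB97M-V/def2-TZVP//B3LYP-D3(BJ)/def2-SVP in the gas phase came out 4.0 kcal/mol too high. On the distance between the two ends: the blind forecast of 2.15 Å for C1-C2 at the transition state came out 0.05 Å too short, which counts as a hit. On the place of the saddle point along the path: the blind forecast that the transition state would be late does not hold: the saddle point is central.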